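Let us put the step on the board: `C[N:4]([SiH3:8])[C:5](OCc1ccccc1)=[O:9]>>C/[N:4]=[C:5](\OCc1ccccc1)[O:9][SiH3:8]`. The forecaster pictured silicon passing through a transiently five-coordinate state in a concerted migration. As drawn, from left to right, this step is a 1,3-shift of a silyl group from nitrogen to oxygen.

We read the drawing together. On the left, N4 carries the methyl group, the silyl group and C5, and C5 carries O9 as its carbonyl oxygen along with the benzyloxy group. On the right, Si8 sits on O9, and N4 is doubly bound to C5. So Si8-O9 forms, Si8-N4 breaks, N4-C5 rises to a double bond and C5-O9 drops to a single bond.

The forecaster reasoned that silicon would tolerate hypervalent bonding well, and that a silyl group with only hydrogens should reach the tight geometry easily. The forecaster argued that lone pairs on the nitrogen and on the benzyloxy oxygen should make the carbonyl oxygen more nucleophilic. The forecaster inferred the height of the barrier from how easily silicon should expand its coordination. The forecaster judged that the strong silicon-oxygen bond would roughly repay the lost silicon-nitrogen bond and the lost amide conjugation, so the transition state should sit near the middle of the path. Both partial bonds should be stretched by a similar amount, and both should stand close to one common length.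

We turn to the calculation and walk along the path. The saddle point it locates has a single imaginary frequency of 253i cm-1. The path runs in one stage. We begin at nitrogen, where the reactant has Si8-N4 measuring 1.78 Å at the reactant end of the path. Moving to the saddle point, we read Si8-N4 measuring 2.02 Å at the transition state. The forecast of 2.05 Å for Si8-N4 was 0.03 Å too long, which counts as a hit. Over on the oxygen side, the product has Si8-O9 measuring 1.72 Å at the product end of the path. At the saddle point the optimised structure has Si8-O9 measuring 1.93 Å at the transition state. The forecast of 2.05 Å for Si8-O9 was 0.12 Å too long, which counts as a hit.

For a second view of the same saddle point, note that bond orders are Wiberg bond orders in the IAO basis and charges are IAO charges, at B3LYP-D3(BJ)/def2-SVP. The two bonds to silicon stand with a bond order of 0.45 for Si8-O9 at the transition state and a bond order of 0.46 for Si8-N4. Around C5 we find a bond order of 1.48 for N4-C5 and a bond order of 1.23 for C5-O9. How far have the bonds to silicon come? Si8-O9 stands at 61% of its change in bond order, while Si8-N4 stands at 49% of its change in bond order. The two forming and breaking bonds have made 55% of their change in bond order on average, and the saddle point has a synchronicity of 0.89 at the transition state. What of the imaginary mode itself? Si8-O9 makes up 54% of the stretching of the two forming and breaking bonds in the imaginary mode, and Si8-N4 makes up 46% of the stretching of the two forming and breaking bonds in the imaginary mode. The blind forecast that the transition state would be central holds: the saddle point is central.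

Now for the energies: what follows is free energy (low modes after Grimme, 1 atm) at ωB97M-V/def2-TZVP on geometries from B3LYP-D3(BJ)/def2-SVP in the gas phase wherever nothing else is named, with each barrier counted from the minimum at the reactant end of the path. Between the two ends of the path we have a reaction energy in free energy (low modes after Grimme, 1 atm) between the minima at the two ends of the path at ωB97M-V/def2-TZVP//B3LYP-D3(BJ)/def2-SVP in the gas phase that comes to 10.7 kcal/mol. At this level, the step lies further uphill than the rough balance of bonding gained and lost that the forecaster expected. Next we look at the medium around the molecule. Going from the gas phase to the SMD (solvation model based on density) continuum model of acetonitrile at B3LYP-D3(BJ)/def2-SVP, in electronic energy, moves the barrier, counted from the reactant at its lowest located minimum, by 0.3 kcal/mol, which counts as about the same. Going from the gas phase to the SMD (solvation model based on density) continuum model of toluene at B3LYP-D3(BJ)/def2-SVP, in electronic energy, moves the barrier, counted from the reactant at its lowest located minimum, by 0.1 kcal/mol, which counts as about the same. Last comes the barrier itself, across the functionals on the board. Keeping the structures of the saddle point and of the minima on both sides as B3LYP-D3(BJ)/def2-SVP gave them, the barrier in free energy (low modes after Grimme, 1 atm) above the minimum at the reactant end of the path in the gas phase is 19.2 kcal/mol at B3LYP-D3(BJ)/def2-SVP, 20.9 kcal/mol at M06-2X/6-311+G(d,p), 18.3 kcal/mol at M06-2X/def2-TZVP, 16.2 kcal/mol at PBE0-D3(BJ)/def2-TZVP and 16.9 kcal/mol at ωB97M-V/def2-TZVP. The blind forecast of 24.0 kcal/mol for the barrier in free energy (low modes after Grimme, 1 atm) above the minimum at the reactant end of the path at ωB97M-V/def2-TZVP//B3LYP-D3(BJ)/def2-SVP in the gas phase was 7.1 kcal/mol too high.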